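The forecaster had the drawing of the step and the bonds that change, and no number from the calculation. The drawing is this: `C[C:5](=[O:3])[N:8](C)[Si:1](C)(C)C1OCCO1>>C/[C:5]([O:3][Si:1](C)(C)C1OCCO1)=[N:8]\C`. The step drawn here, read from left to right, is a 1,3-shift of a silyl group from nitrogen to oxygen.

On the left, Si1 sits on N8, the nitrogen of an amide. N8 also carries a methyl group and is joined to C5, and C5 carries a methyl group and the carbonyl oxygen O3. Si1 also bears two methyl groups and a ring with two oxygens in it. On the right, Si1 sits on O3, and N8 keeps its methyl group. So Si1-O3 forms and Si1-N8 breaks, while N8-C5 rises to a double bond and C5-O3 drops to a single bond. The drawing leaves three things open: how hard the move is, how far Si1 stands from N8 and O3 on the way, and what the transition state looks like.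

The forecaster pictured Si1 bound to N8 and O3 at once at the transition state. It expected a roughly trigonal bipyramidal silicon with both atoms in or near the axial positions. It reasoned that the carbonyl oxygen would reach silicon with little difficulty. It thought the main cost would lie in the tight cyclic geometry and in the partial loss of the amide's bonding. The barrier was expected to come mainly from these two costs. The forecaster expected a transition state close to symmetric, a central one. It expected the breaking Si1-N8 bond to be moderately stretched at that point. It expected the forming Si1-O3 bond to be still rather long there.

Now the height of the climb. Barriers are counted from the reactant at its lowest located minimum; unless something else is named they are given in free energy (harmonic, 1 M), in the gas phase, at ωB97M-V/def2-TZVP//B3LYP-D3(BJ)/def2-SVP. For this shift the calculation arrives at a 13.9 kcal/mol barrier in free energy (harmonic, 1 M) above the reactant at its lowest located minimum at ωB97M-V/def2-TZVP//B3LYP-D3(BJ)/def2-SVP in the gas phase. The blind forecast of 25.0 kcal/mol for the barrier in free energy (harmonic, 1 M) above the reactant at its lowest located minimum at ωB97M-V/def2-TZVP//B3LYP-D3(BJ)/def2-SVP in the gas phase came out 11.1 kcal/mol too high. For the step as a whole it has a 1.2 kcal/mol reaction energy in free energy (harmonic, 1 M) between the separate, relaxed molecules of the two sides at ωB97M-V/def2-TZVP//B3LYP-D3(BJ)/def2-SVP in the gas phase.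

Next come the distances around silicon, and the bond that has to go is the place to start. The reactant has an Si1-N8 distance of 1.80 Å at the reactant end of the path. The optimised saddle point has an Si1-N8 distance of 2.02 Å at the transition state. The forecast of 2.10 Å for Si1-N8 came out 0.08 Å too long, which counts as a hit. On the oxygen side, the same structure has an Si1-O3 distance of 1.97 Å. The forecast of 2.00 Å for Si1-O3 came out 0.03 Å too long, which counts as a hit. At the far end of the path stands an Si1-O3 distance of 1.72 Å at the product end of the path.

Now the bonding itself. The bond orders are of Wiberg's kind, in the IAO basis and the charges are IAO charges, at B3LYP-D3(BJ)/def2-SVP. The two bonds at silicon come out with a bond order of 0.42 for Si1-O3 at the transition state and a bond order of 0.47 for Si1-N8. The two bonds of the amide carbon come out with a bond order of 1.54 for N8-C5 and a bond order of 1.29 for C5-O3.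

The charges on the three atoms around the moving group are worth a look as pairs. The nitrogen pair is N8 with a charge of -0.43 e at the reactant end of the path and N8 with a charge of -0.34 e at the transition state. The oxygen pair is O3 with a charge of -0.50 e at the reactant end of the path and O3 with a charge of -0.54 e at the transition state. The silicon pair is Si1 with a charge of 1.20 e at the reactant end of the path and Si1 with a charge of 1.21 e at the transition state.

Last comes the look of the transition state, taken one bond at a time. Si1-O3 has made 57% of its change in bond order. Si1-N8 has made 42% of its change in bond order. The two forming and breaking bonds have made 50% of their change in bond order on average, and the calculation puts beside this a synchronicity of 0.85 at the transition state. The blind forecast that the transition state would be central holds: the saddle point is central.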